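The path begins at its reactant end, before any bond has started to change. The reaction as drawn is `CO[C@@H:6]1[C:2](=O)[CH:5]=[C:4]1N(C)C(C)=O>>CO/[CH:6]=[C:4](\N(C)C(C)=O)[CH:5]=[C:2]=O`. As drawn, from left to right, this step is an electrocyclic ring opening of a cyclobutenone to a vinylketene.

The reactant, `CO[C@@H:6]1[C:2](=O)[CH:5]=[C:4]1N(C)C(C)=O`, contains a four-membered ring of carbon atoms, linked in the order C2, C5, C4, C6, and C6 is joined back to C2. C2 is the ketone carbon of the ring and bears a doubly bonded oxygen. C5 bears one hydrogen and is joined to C4 by the one carbon-carbon double bond of the ring. C4 bears a nitrogen atom, and this nitrogen carries a methyl group and an acetyl group. C6 is the saturated carbon of the ring: it bears a methoxy group and one hydrogen, and it is drawn with a defined configuration. The ring bond that joins the ketone carbon to the carbon with the methoxy group is the one that is cut.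

C2-C6 breaks. No bond forms between atoms that were unbonded in the reactant, and the other three changes are changes of order along the remaining chain. C2-C5 rises to a double bond. C4-C6 rises to a double bond. C5-C4 drops to a single bond.

The product, `CO/[CH:6]=[C:4](/[CH:5]=[C:2]=O)N(C)C(C)=O`, is an isomer of the reactant with an open chain of the same four carbons, running C6, C4, C5, C2. C2 now carries two double bonds, one to its oxygen and one to C5, and this end of the chain is the ketene group. C5 still bears its hydrogen and stands between the ketene carbon and C4. C4 keeps the nitrogen with its methyl and acetyl groups. C6 keeps the methoxy group and its hydrogen, and it is now a doubly bonded carbon, so it is no longer a stereocentre. The methoxy group and the nitrogen stand on neighbouring carbons, C6 and C4, at both ends of the path.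

A bond's progress is the share made of its change in Wiberg bond order from end to end of the path; the energies, electronic, in the gas phase, at B3LYP-D3(BJ)/def2-SVP, count from the minimum at the reactant end of the path. 22.9 kcal/mol is the barrier, +4.9 kcal/mol the reaction energy. At the saddle point C2-C6 measures 2.15 Å (bond order 0.36). 62%: so far the breaking bond has come at the saddle point; over 632 steps of the class, computed alike, the median is 59%, and the middle eight tenths run from 56% to 63%: this step lies at the upper edge of that span, within a point of its end. Cut in two at their median reaction energy, -1.5 kcal/mol, these steps part so: the half with the lower reaction energies has its saddle points at a median of 58%, the other half at 60%: in this class the bonds have come less far at the saddle points of the steps with the lower reaction energies; this step is of the half with the higher reaction energies. Over 87 classes computed alike the classes' saddle points lie at a median of 27% in the most downhill third of the classes, by their median reaction energies (-107.9 kcal/mol to -31.5 kcal/mol), of 39% in the middle third and of 51% in the third at the uphill end (-9.5 kcal/mol to +39.7 kcal/mol); this step's class, at -1.5 kcal/mol, stands in the last third; for related steps textbooks know this direction, the more downhill the earlier the saddle point, as the Hammond postulate. Within 4 points of the median of this step's class: there lie eight of ten or more of its steps, and so much a next step of the class has to allow for; less far the lower that next step's reaction energy.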